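At the saddle point five reacting atoms form the ring in which the bonds change, and the reaction as drawn names them: `C/[N:3]=[N+:6](\C)[N-:9]C.FC(F)(F)[C:4]#[C:7]C(F)(F)F>>C[N:3]1[N:6](C)[N:9](C)[C:7](C(F)(F)F)=[C:4]1C(F)(F)F`.

As drawn, from left to right, this step is a 1,3-dipolar cycloaddition of an azimine to an alkyne.

Which atoms make up that ring? Three come from one molecule and two from the other: N3, N6 and N9 from the azimine, C4 and C7 from the alkyne.

What does the azimine look like as drawn? `C/[N:3]=[N+:6](\C)[N-:9]C` is an open chain of three nitrogen atoms, and each of them carries one methyl group. N3 is joined to N6 by a double bond, and N6 is joined to N9 by a single bond. The chain bears two formal charges: plus on N6 and minus on N9, with none on N3.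

What does the alkyne look like as drawn? `FC(F)(F)[C:4]#[C:7]C(F)(F)F` is a chain of four carbon atoms with the triple bond C4-C7 in the middle. One trifluoromethyl group stands on C4 and another on C7, and neither atom bears a hydrogen.

Which bonds change? Two bonds form, each joining an end of the nitrogen chain to an end of the triple bond: N3-C4 forms on one side and N9-C7 forms on the other. N3-N6 drops to a single bond. C4-C7 drops to a double bond. N6-N9 is drawn as a single bond on both sides of the arrow.

What is new in the product? `CN1C(C(F)(F)F)=C(C(F)(F)F)N(C)N1C` holds a ring of five atoms: three nitrogens in a row, closed by two carbons that share a double bond. Each nitrogen keeps its methyl group, each ring carbon keeps its trifluoromethyl group, and the formal charges are gone.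

In this class two molecules meet at the saddle point; level, geometries and harmonic frequencies: B3LYP-D3(BJ)/def2-SVP; ideal gases, 298.15 K, 1 atm each; barriers count from the separated molecules.

From electronic to Gibbs free energy a barrier adds three changes: zero-point energy, thermal enthalpy, and entropy times minus the temperature.

In electronic energy 7.5 kcal/mol, in free energy 22.0 kcal/mol: this reaction's correction comes to +14.5 kcal/mol.

Two molecules become one unit at the saddle point, so free motion turns into vibration: the entropy term alone comes to +14.0 kcal/mol.

Four in five of 338 counted reactions of the class show a correction from +12.1 kcal/mol to +14.7 kcal/mol, median +13.7 kcal/mol; here it lies inside that range.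

Adding 13.7 kcal/mol to the electronic barrier of each of these reactions gave the one in free energy to within 1.6 kcal/mol in at least four cases in five: the margin to keep.

For this reaction the sum is 21.2 kcal/mol, the computed barrier 22.0 kcal/mol: a gap of 0.8 kcal/mol, inside the margin.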